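Start with the drawing: `CS(=O)(=O)[C:5]([CH:6]=[CH2:9])=[CH2:1].CC(=O)OC[CH:4]=[O:8]>>CC(=O)OC[C@@H:4]1[CH2:9][CH:6]=[C:5](S(C)(=O)=O)[CH2:1][O:8]1`. The diene `[CH2:9]=[CH:6][C:5](=[CH2:1])S(C)(=O)=O` carries a methylsulfonyl group on C5, and the aldehyde `CC(=O)OC[CH:4]=[O:8]` brings an acetoxymethyl group on C4. The second member has bromine in that same place on C5, in the diene `[CH2:9]=[CH:6][C:5](=[CH2:1])Br`, with the same aldehyde. No new bond is drawn to C5, yet it stands right next to C1, one of the two ends of the diene. C9-C4 forms at the outer end and C1-O8 forms beside the changed carbon, closing a ring of six atoms. C4-O8, C1-C5 and C6-C9 each drop to a single bond and C6-C5 rises to a double bond.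

The forecaster reasoned that the aldehyde would be the electrophilic partner and would draw electron density from the diene. It reasoned that bromine would leave the diene nearly neutral. The forecaster argued that the methylsulfonyl group would pull density out of the diene and make it a poor donor. The forecaster concluded that the bromo member would have the lower barrier and guessed the size of the gap.

Here the level is ωB97M-V/def2-TZVP//B3LYP-D3(BJ)/def2-SVP in the gas phase, energies are told in electronic energy and a barrier is measured from the separated molecules, save where something else is named. The blind forecast that the bromo member would have the lower barrier does not hold: the barrier in electronic energy above the separated molecules at ωB97M-V/def2-TZVP//B3LYP-D3(BJ)/def2-SVP in the gas phase for the methylsulfonyl member, 21.8 kcal/mol, is lower than that for the bromo member, 26.1 kcal/mol. The blind forecast of 3.0 kcal/mol for the gap by which the bromo member would lie below the other, both barriers taken in electronic energy above the separated molecules at ωB97M-V/def2-TZVP//B3LYP-D3(BJ)/def2-SVP in the gas phase, came out 7.3 kcal/mol too large. For this one swap on C5, the barrier in electronic energy above the separated molecules at ωB97M-V/def2-TZVP//B3LYP-D3(BJ)/def2-SVP in the gas phase of the methylsulfonyl member lies 4.3 kcal/mol below that of the bromo member.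

Now to the transition states, which are exo in both members, with the reacting atoms in a ring of six. The charges are IAO charges and the bond orders are of Wiberg's kind, in the IAO basis, at B3LYP-D3(BJ)/def2-SVP. C1 is the diene end next to C5, and the question begins at C1-O8. There, C1-O8 at the transition state of the methylsulfonyl member, 1.98 Å, is shorter than that bond at the transition state of the bromo member, 2.02 Å. Then comes the outer end, C9, where the aldehyde carbon C4 is to bond. At this pair of atoms, C9-C4 at the transition state of the methylsulfonyl member, 2.13 Å, is longer than that bond at the transition state of the bromo member, 2.05 Å. Back on C1, the atom beside the changed carbon, the calculation finds a charge of -0.11 e on C1 at the transition state of the methylsulfonyl member and a charge of -0.13 e on C1 at the transition state of the bromo member. The two members are about the same in the charge on C9, the charge on C4 and the charge on O8, all at the transition state. C9-C4 and C1-O8 are about equally far along at the transition state of the methylsulfonyl member. The transition state is central in both members.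

At the end of the step, with the ring closed, the reaction energy in electronic energy between the separate, relaxed molecules of the two sides at ωB97M-V/def2-TZVP//B3LYP-D3(BJ)/def2-SVP in the gas phase for the methylsulfonyl member, -30.4 kcal/mol, is lower than that for the bromo member, -28.9 kcal/mol. Beside the barriers already given stands a second pair: the barrier in electronic energy above the separated molecules at B3LYP-D3(BJ)/def2-SVP in the gas phase for the methylsulfonyl member, 16.2 kcal/mol, is lower than that for the bromo member, 19.0 kcal/mol.

Does the C9-C4 distance at the transition state go along with the barrier here?

In this pair the lower barrier in electronic energy above the separated molecules at ωB97M-V/def2-TZVP//B3LYP-D3(BJ)/def2-SVP in the gas phase goes with the longer C9-C4 distance at the transition state.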